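`[RhH2+:3]<-1<-2(<-[CH2:5]=[CH:6]2[C@@]2(O[C@@H](n3ccc(c4c3ncnc4N)=O)[C@@H]([C@@H]2O)O)C[OH:4])(<-[P:1](C(C)C)(C(C)C)CC[P:7]1(C(C)C)C(C)C)<-[OH:2]C`

On both sides of the step, the five-membered sugar ring, its fused bicyclic base and its hydroxymethyl arm keep every bond, and the second hydride stays on Rh3. The step reads as follows. `[RhH2+:3]<-1<-2(<-[CH2:5]=[CH:6]2[C@@]2(O[C@@H](n3ccc(c4c3ncnc4N)=O)[C@@H]([C@@H]2O)O)C[OH:4])(<-[P:1](C(C)C)(C(C)C)CC[P:7]1(C(C)C)C(C)C)<-[OH:2]C>>[RhH+:3]<-1(<-[OH:2]C)(<-[P:1](C(C)C)(CC[P:7]1(C(C)C)C(C)C)C(C)C)[C@@H:6]([C@]1(C[OH:4])O[C@@H](n2ccc(c3c2ncnc3N)=O)[C@H](O)[C@@H]1O)[CH3:5]` An arrow marks a ligand atom that lends electrons to the metal, and neighbouring carbons with arrows are held side-on as one unit. What happens here is a hydride shift from a cationic rhodium dihydride to the end carbon of a bound alkene. In the starting complex Rh3 bears bis(diisopropylphosphino)ethane and methanol. The metal also holds H3, the second hydride and the vinyl group, whose C6 is bonded to the fully substituted ring carbon of the sugar. At the start the alkene is already lined up with the bond from Rh3 to H3. The whole is a cation with one charge, taken without a counterion. OrbMol v2 (a neural network potential) produced the energies and geometries. One arrangement of the ligands was computed. This is a single step of the cycle, from a complex taken as already formed.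

The blind forecast saw a note on the starting form, the drawing and the kind of step, and no number. The forecaster read a crowded center in which H3 already lay along the alkene, and reasoned that little reorganization was needed, that the small, nondirectional hydride orbital could reach C5 while still held by rhodium, and that the positive charge made the alkene more electrophilic; the remaining hydride, it thought, kept the framework labile, and it settled on a low barrier. It then noted that rhodium ended on the internal carbon C6, beside the fully substituted ring carbon, which pushed the new secondary alkyl against the isopropyl groups, raised the barrier slightly and weakened the new bond to the metal. It weighed a new carbon-hydrogen bond and a metal-alkyl bond against the lost alkene pi bond, the alkene's hold on the metal and the metal-hydride bond, and judged the exchange favorable. Strain and the open site left by insertion limited the gain in its view, although the new methyl group could partly fill that site through an agostic contact and methanol stayed bound, perhaps helped by a hydrogen bond; it committed to a mild exothermicity. Its saddle was fairly early, with H3 clearly still on rhodium and only beginning to bond to C5.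

OrbMol v2 imitates ωB97M-V/def2-TZVPD; a small network taught at that level on similar steps corrected its electronic energies. Zero-point energy is missing from the electronic energies, and a hydrogen moves in this step. The scale is gas-phase electronic energy, from the starting form. The step climbs a 2.4 kcal/mol barrier. A single starting conformer lies behind the barrier. The guess for the barrier, 7.0 kcal/mol, was 4.6 kcal/mol too high. One barrier of the step, forward or back, is near the error of the method. The end lies 3.1 kcal/mol below the start, and the guess for the end minus the start, -6.0 kcal/mol, came out 2.9 kcal/mol too low.

In the drawn end, C6 is bonded to rhodium, to the sugar ring carbon and to C5, which now closes a methyl group. C5-H3 forms, and Rh3-H3 and Rh3-C5 pass into an agostic contact. The drawing leaves it out, but at the end H3 and C5 are still held by Rh3, an agostic contact. In the final form C5-H3 comes to 1.19 Å, while the saddle-point length of C5-H3 is left out, as the method fixes it less well. At the top of the barrier Rh3-H3 reads 1.61 Å; it is 1.57 Å in the starting form and 1.85 Å in the final form; on Rh3-H3 in the transition structure the forecaster gave 1.68 Å, which is 0.07 Å too long. Rh3-C5 is 2.24 Å at the top of the barrier, against 2.26 Å in the starting form and 2.33 Å in the final form. C6-C5 is 1.38 Å in the starting form, 1.42 Å at the top of the barrier and 1.49 Å in the final form, and Rh3-C6 goes from 2.18 Å at the top of the barrier to 2.09 Å in the final form. Rh3-P1 is 2.26 Å in the starting form, 2.30 Å at the top of the barrier and 2.35 Å in the final form, while Rh3-P7 passes from 2.40 Å through 2.36 Å at the top of the barrier to 2.25 Å. The contact H2···O4 is 1.6 Å at all three points.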